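The bonds to make and to break carry their atom labels in this drawing: `Fc1ccc([N:5]=[N+:6]=[N-:2])cc1.COC[CH:1]=[CH2:8]>>COC[C@H:1]1[N:2]=[N:6][N:5](c2ccc(F)cc2)[CH2:8]1`. The step drawn here, read from left to right, is a 1,3-dipolar cycloaddition of an azide to an alkene. Two bonds form, N5-C8 and N2-C1, and no bond breaks outright. N5-N6 drops to a single bond, and C8-C1 drops to a single bond. N2-N6 is drawn as a double bond on both sides of the arrow. The aryl-bearing nitrogen N5 is the one that takes the methylene carbon C8, and the open end of the azide, N2, is the one that takes the substituted carbon C1.

The azide is a chain of three nitrogens, N5, N6 and N2, on a benzene ring, with a fluorine para to that chain. N5 bears the ring, N6 carries the formal positive charge, and N2 carries the formal negative charge. The alkene is allyl methyl ether. Its internal carbon C1 bears one hydrogen and a methoxymethyl group, which is a methylene joined through oxygen to a methyl. Its terminal carbon C8 is a plain methylene end with two hydrogens. Neither the fluorine nor the ether oxygen is among the atoms whose bonds change.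

The product has a new five-membered ring made of N5, N6, N2, C1 and C8, and it carries no formal charges. N5 now bears the aryl ring, N6 and C8. C1 now bears N2, C8, its hydrogen and the methoxymethyl group, and it is drawn as a stereocentre of one configuration.

Geometries from B3LYP-D3(BJ)/def2-SVP; on them electronic energies in the gas phase, barriers from the separated molecules. At B3LYP/def2-SVP this step's barrier is 19.8 kcal/mol, at B3LYP-D3(BJ)/def2-SVP 11.8 kcal/mol: a move by -8.0 kcal/mol. For that change the class's median is -7.8 kcal/mol over 443 steps computed alike; eight of ten lie between -9.4 kcal/mol and -6.3 kcal/mol; this step lies inside that span. A next step of this class computed alike: its barrier at B3LYP/def2-SVP plus the class's median, give or take 1.6 kcal/mol, is what to expect at B3LYP-D3(BJ)/def2-SVP: it held in eight of ten or more of these steps. For this step too the sum came within the allowance: 12.0 kcal/mol, 0.2 kcal/mol from its barrier at B3LYP-D3(BJ)/def2-SVP.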